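Three bonds have to be made in `C/[CH:10]=[CH:5]\OC(F)(F)F.Clc1ccc([C:2](=[O:4])[O:7][OH:1])cc1>>C[C@H:10]1[C@@H:5](OC(F)(F)F)[O:1]1.Clc1ccc([C:2]([OH:4])=[O:7])cc1`: C10-O1, C5-O1 and H1-O4. Two have to be broken: O1-H1 and O1-O7. As drawn, from left to right, this step is an epoxidation of an alkene by a peracid (the Prilezhaev reaction).

In the alkene `C/[CH:10]=[CH:5]\OC(F)(F)F`, C10 carries the methyl group and C5 carries the trifluoromethoxy group, and the double bond between them, C10-C5, drops to a single bond. In the peracid `[O:4]=[C:2]([O:7][OH:1])c1ccc(Cl)cc1`, O1 is the terminal oxygen of the peroxy chain: it bears H1 and is bonded to O7, and O7 is bonded to C2, the carbon that also holds O4 as its carbonyl oxygen. C2 is attached to the benzene ring that carries the chlorine atom. O1 ends up bonded to both C10 and C5, and H1 ends up on O4. On the acid side, O7-C2 rises to a double bond and C2-O4 drops to a single bond, which gives `O=C(O)c1ccc(Cl)cc1`. The other product, `C[C@@H]1O[C@@H]1OC(F)(F)F`, is a three-membered ring that carries the methyl group and the trifluoromethoxy group. Two matters stay open in the drawing: the height and place of the saddle point, and the sequence of the bond changes.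

For the numbers that come next, unless something else is named, an energy here is an electronic energy at B3LYP-D3(BJ)/def2-SVP in the gas phase, and a barrier is counted from the complex of the two partners. For the bonds, by bond order is meant the Wiberg bond order in the IAO basis, by charge the IAO charge.

Start with O1 and its contacts to C10, C5, O7 and H1. 23% of the way along the stretch of the path in which the bonds change the electronic energy at B3LYP-D3(BJ)/def2-SVP in the gas phase lies 16.5 kcal/mol above the complex of the two partners; C10-O1 measures 2.22 Å (bond order 0.16), C5-O1 measures 2.25 Å (0.14), H1-O4 measures 1.64 Å (0.14), O1-H1 measures 1.00 Å (0.72), O1-O7 measures 1.67 Å (0.72).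

Where does the transition state lie? The transition state lies at 39% of the stretch of the path in which the bonds change. The climb to that saddle point comes out in the calculation as an 18.9 kcal/mol barrier at B3LYP-D3(BJ)/def2-SVP in the gas phase, in electronic energy, above the complex of the two partners. The same saddle point carries a 27.3 kcal/mol barrier at ωB97M-V/def2-TZVP//B3LYP-D3(BJ)/def2-SVP in the gas phase, in electronic energy, above the complex of the two partners.

How far have the forming and breaking bonds come there? The several forming and breaking bonds have made 27% of their change in bond order at the transition state, on average: by that measure (under 40% early, over 60% late) it is early; where it lies on the way, in per cent of the stretch, is another measure.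

The path runs in one stage. Do the bonds change together or one after the other? Along the path O1-O7 changes before C5-O1, and along the path H1-O4 lags behind C10-O1. At what points do O1-O7 and C5-O1 reach the midpoint of their change? O1-O7 is half changed at 41% of the stretch of the path in which the bonds change, and C5-O1 is half changed at 60% of that stretch. And the two bonds to H1? Along the path H1-O4 and O1-H1 change together. In figures, H1-O4 is half changed at 79% of the stretch of the path in which the bonds change, and O1-H1 is half changed at 80% of that stretch.

Now H1 and the atoms on either side of it, O1 and O4. 76% of the way along the stretch of the path in which the bonds change the electronic energy at B3LYP-D3(BJ)/def2-SVP in the gas phase lies 2.5 kcal/mol above the complex of the two partners; C10-O1 measures 1.69 Å (bond order 0.72), C5-O1 measures 1.77 Å (0.64), H1-O4 measures 1.40 Å (0.36), O1-H1 measures 1.17 Å (0.50), O1-O7 measures 2.17 Å (0.10).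

From the point at 76% of that stretch the energy has 60.9 kcal/mol yet to fall to the minimum at the product end of the path. The step as drawn carries a reaction energy of -58.4 kcal/mol at B3LYP-D3(BJ)/def2-SVP in the gas phase, in electronic energy, between the minima at the two ends of the path.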